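`C[N-:5][N+:1]#[C:3]C1CC1.FC(F)(F)[N:6]=[CH2:7]`

What happens to this ring closure when the trifluoromethyl group on N6 is replaced by a cyanomethyl group?

Let us begin with what stays the same. Both reactions use the same molecule, `C[N-:5][N+:1]#[C:3]C1CC1`, with a methyl group on the negatively charged N5, a positively charged N1 and a cyclopropyl ring on C3. Both also use a partner with an N6-C7 double bond, and C7 is a methylene end. Here is the trifluoromethyl reaction as drawn: `C[N-:5][N+:1]#[C:3]C1CC1.FC(F)(F)[N:6]=[CH2:7]>>C[N:5]1[N:1]=[C:3](C2CC2)[N:6](C(F)(F)F)[CH2:7]1`. The cyanomethyl reaction runs the same way with `N#CC[N:6]=[CH2:7]` as the partner, and it ends in `C[N:5]1[CH2:7][N:6](CC#N)[C:3](C2CC2)=[N:1]1`. In each, two bonds form, C3-N6 and N5-C7, and they close a ring of five atoms: N5, N1, C3, N6 and C7. N6-C7 drops to a single bond, and N1-C3 drops from a triple to a double bond.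

What differs is one group, the substituent on N6. In the trifluoromethyl member, N6 carries a carbon bearing three fluorine atoms; in the cyanomethyl member, it carries a methylene group bearing a cyano group. N6 is itself a reacting atom, joined to C3 in the product. The change sits directly on an atom that gains a bond.

That leaves three questions. How high is the barrier in each member? How far has C3-N6 come at each transition state? And what about N5-C7, at the other end of the double bond?

Take the barrier to begin with. For the energies, unless something else is named, barriers are counted from the separated molecules and given in electronic energy, in the gas phase, at ωB97M-V/def2-TZVP//B3LYP-D3(BJ)/def2-SVP. In the calculation, going from the trifluoromethyl member to the cyanomethyl member raises the barrier in electronic energy above the separated molecules at ωB97M-V/def2-TZVP//B3LYP-D3(BJ)/def2-SVP in the gas phase by 5.6 kcal/mol, from -4.2 kcal/mol to 1.4 kcal/mol.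

Now look at the transition state of each member, where the reacting atoms form a ring of five atoms. For what comes next, the bond orders are of Wiberg's kind, in the IAO basis, at B3LYP-D3(BJ)/def2-SVP. The transition state is early in both members.

The group stands on N6. The bond to ask about next is C3-N6. C3-N6 at the transition state of the cyanomethyl member, 2.24 Å, is shorter than that bond at the transition state of the trifluoromethyl member, 2.43 Å. How far has this bond come? The share of its change in bond order that C3-N6 has made at the transition state of the trifluoromethyl member, 11%, is smaller than that at the transition state of the cyanomethyl member, 21%.

Now turn to N5-C7. How far has it come? The share of its change in bond order that N5-C7 has made at the transition state of the trifluoromethyl member, 22%, and that at the transition state of the cyanomethyl member, 24%, are about the same.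

Within each member, how do the two new bonds compare? N5-C7 at the transition state of the trifluoromethyl member, 2.17 Å, is shorter than C3-N6, 2.43 Å. C3-N6 at the transition state of the cyanomethyl member, 2.24 Å, is shorter than N5-C7, 2.30 Å, and at the transition state of the cyanomethyl member, N5-C7 and C3-N6 are about equally far along.

Where does each step end? The reaction energy in electronic energy between the separate, relaxed molecules of the two sides at ωB97M-V/def2-TZVP//B3LYP-D3(BJ)/def2-SVP in the gas phase for the trifluoromethyl member, -68.1 kcal/mol, and that for the cyanomethyl member, -67.2 kcal/mol, are about the same.

How do the two members compare on N5-C7 length? N5-C7 at the transition state of the trifluoromethyl member, 2.17 Å, is shorter than that bond at the transition state of the cyanomethyl member, 2.30 Å. Does the N5-C7 distance at the transition state go along with the barrier in this pair? In this pair the lower barrier in electronic energy above the separated molecules at ωB97M-V/def2-TZVP//B3LYP-D3(BJ)/def2-SVP in the gas phase goes with the shorter N5-C7 distance at the transition state.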